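`CC1(C)O[O:7][CH:6](C)[NH:2]1`

What has to happen to the bonds? Three bonds have to be made or broken: O7-H6 forms, C6-H6 breaks, and C6-O7 breaks. The starting material `CC1(C)O[O:7][CH:6](C)[NH:2]1` is a ring of five atoms in which C6 carries a methyl group and H6 and is bonded to both N2 and O7. In `CC(C)(O[OH:7])/[NH+:2]=[C-:6]/C` that ring is open: the former H6 now stands on O7 as the end of a hydroperoxy group, C6 bears a formal negative charge and N2 a formal positive one, and C6-N2 rises to a double bond. At the saddle point the reacting atoms C6, H6 and O7 form a ring of three atoms.

What has to be fixed before any energy can be read? The convention comes next: unless something else is named, an energy here is an electronic energy at B3LYP-D3(BJ)/def2-SVP in the gas phase, and a barrier is counted from the minimum at the reactant end of the path. The saddle point and the minima on both sides were optimised at that level, and the other levels are single points on those geometries.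

How high is the climb, and how does the number depend on the level that is named beside it? For this hydrogen shift the calculation gives a set of three values: with the saddle point and the minima on both sides kept as optimised at B3LYP-D3(BJ)/def2-SVP, the barrier in electronic energy above the minimum at the reactant end of the path in the gas phase comes to 46.2 kcal/mol at B3LYP-D3(BJ)/def2-SVP, 52.1 kcal/mol at M06-2X/def2-TZVP and 51.3 kcal/mol at ωB97M-V/def2-TZVP.

And what does the opened product cost against the ring? At the geometry's own level the calculation gives a reaction energy of 38.6 kcal/mol in electronic energy between the minima at the two ends of the path at B3LYP-D3(BJ)/def2-SVP in the gas phase. The next level gives a reaction energy of 41.8 kcal/mol in electronic energy between the minima at the two ends of the path at M06-2X/def2-TZVP//B3LYP-D3(BJ)/def2-SVP in the gas phase. The remaining level gives a reaction energy of 41.6 kcal/mol in electronic energy between the minima at the two ends of the path at ωB97M-V/def2-TZVP//B3LYP-D3(BJ)/def2-SVP in the gas phase.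

How far does the barrier move when the level is changed? Taking the levels in the same order, the calculation finds that, in electronic energy in the gas phase, the change from B3LYP-D3(BJ)/def2-SVP to M06-2X/def2-TZVP//B3LYP-D3(BJ)/def2-SVP raises the barrier, counted from the minimum at the reactant end of the path, by 5.8 kcal/mol. For the other level it finds that, in electronic energy in the gas phase, the change from B3LYP-D3(BJ)/def2-SVP to ωB97M-V/def2-TZVP//B3LYP-D3(BJ)/def2-SVP raises the barrier, counted from the minimum at the reactant end of the path, by 5.0 kcal/mol.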